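Question: how high is the barrier of the step below, and how far does that number differ from level to level on one set of optimised structures?

The step is drawn as `Cl/[CH:3]=[CH:5]/[CH:1]=[CH:6]/COC[CH:8]=[CH2:9]>>Cl[C@H:3]1[CH2:9][C@@H:8]2COC[C@H:6]2[CH:1]=[CH:5]1`. A chlorine atom sits on C3, at one end of the conjugated pair of double bonds, C5-C3 and C6-C1. At the other end, C6 carries a methylene group, and from there the chain runs through the ether oxygen and a second methylene group to C8. C8 and C9 make up the terminal double bond, with C9 as its methylene end. Two bonds form, C6-C8 and C3-C9. C5-C3, C6-C1 and C8-C9 each drop to a single bond, and C1-C5 rises to a double bond. The chlorine stays on C3. The product carries a five-membered ring with the oxygen in it, fused to a six-membered carbon ring that bears the chlorine.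

The step drawn here, read from left to right, is an intramolecular Diels-Alder reaction.

The saddle point and the minima on both sides were optimised at B3LYP-D3(BJ)/def2-SVP, and the saddle point has a trans ring fusion. Every other level is a single point on those geometries. How high is the barrier at the level of the geometry, and what does each of the other levels give?

For the energies, what follows is electronic energy at B3LYP-D3(BJ)/def2-SVP in the gas phase, with each barrier counted from the reactant at its lowest located minimum, wherever nothing else is named. The step has to pass a 22.4 kcal/mol barrier at B3LYP-D3(BJ)/def2-SVP in the gas phase, in electronic energy, above the reactant at its lowest located minimum.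

The first single point keeps the basis set of the geometry's level and gives a 29.2 kcal/mol barrier at B3LYP/def2-SVP//B3LYP-D3(BJ)/def2-SVP in the gas phase, in electronic energy, above the reactant at its lowest located minimum. A second functional on that basis set gives a 26.0 kcal/mol barrier at ωB97X-D/def2-SVP//B3LYP-D3(BJ)/def2-SVP in the gas phase, in electronic energy, above the reactant at its lowest located minimum. The same functional on the other basis set gives a 28.2 kcal/mol barrier at ωB97X-D/def2-TZVP//B3LYP-D3(BJ)/def2-SVP in the gas phase, in electronic energy, above the reactant at its lowest located minimum. A third functional on that other basis set gives a 26.7 kcal/mol barrier at ωB97M-V/def2-TZVP//B3LYP-D3(BJ)/def2-SVP in the gas phase, in electronic energy, above the reactant at its lowest located minimum.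

Now the far end of the path, the product set against the reactant. The geometry's own level gives a -34.1 kcal/mol reaction energy at B3LYP-D3(BJ)/def2-SVP in the gas phase, in electronic energy, between the reactant and the product, each at its lowest located minimum. The first single point gives a -28.4 kcal/mol reaction energy at B3LYP/def2-SVP//B3LYP-D3(BJ)/def2-SVP in the gas phase, in electronic energy, between the reactant and the product, each at its lowest located minimum. The second gives a -41.7 kcal/mol reaction energy at ωB97X-D/def2-SVP//B3LYP-D3(BJ)/def2-SVP in the gas phase, in electronic energy, between the reactant and the product, each at its lowest located minimum. The third gives a -36.1 kcal/mol reaction energy at ωB97X-D/def2-TZVP//B3LYP-D3(BJ)/def2-SVP in the gas phase, in electronic energy, between the reactant and the product, each at its lowest located minimum. The fourth gives a -37.5 kcal/mol reaction energy at ωB97M-V/def2-TZVP//B3LYP-D3(BJ)/def2-SVP in the gas phase, in electronic energy, between the reactant and the product, each at its lowest located minimum.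

What size has each shift of the barrier, taken in the same order of levels? For the first single point, set against B3LYP-D3(BJ)/def2-SVP, B3LYP/def2-SVP//B3LYP-D3(BJ)/def2-SVP raises the barrier, counted from the reactant at its lowest located minimum, by 6.8 kcal/mol; both barriers are in electronic energy in the gas phase. For the second, set against B3LYP-D3(BJ)/def2-SVP, ωB97X-D/def2-SVP//B3LYP-D3(BJ)/def2-SVP raises the barrier, counted from the reactant at its lowest located minimum, by 3.6 kcal/mol; both barriers are in electronic energy in the gas phase. For the third, set against B3LYP-D3(BJ)/def2-SVP, ωB97X-D/def2-TZVP//B3LYP-D3(BJ)/def2-SVP raises the barrier, counted from the reactant at its lowest located minimum, by 5.8 kcal/mol; both barriers are in electronic energy in the gas phase. For the fourth, set against B3LYP-D3(BJ)/def2-SVP, ωB97M-V/def2-TZVP//B3LYP-D3(BJ)/def2-SVP raises the barrier, counted from the reactant at its lowest located minimum, by 4.3 kcal/mol; both barriers are in electronic energy in the gas phase.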